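`C[C:6](C)=[C:8]=O.CSC=[C:2]=[O:1]`

Two methyl groups sit on C6 and a methylthio group sits next to C2 in the reaction `C[C:6](C)=[C:8]=O.CSC=[C:2]=[O:1]>>CS/C=[C:2]1/[C:6](C)(C)[C:8](=O)[O:1]1`. As drawn, from left to right, this step is a [2+2] cycloaddition of two ketenes to a 4-alkylidene beta-lactone (the diketene type). In dimethylketene, `C[C:6](C)=[C:8]=O`, C6 bears the two methyl groups and no hydrogen, and a double bond joins it to C8; C8 holds a doubly bonded oxygen and nothing else. In methylthioketene, `CSC=[C:2]=[O:1]`, the unlabelled carbon at the end of the cumulated chain carries the methylthio group and one hydrogen, C2 bears no substituent of its own, and O1 is a terminal oxygen. Each ketene brings one of its two cumulated double bonds into the change and keeps the other. Dimethylketene brings C6-C8, and its carbonyl group stays in place on C8. Methylthioketene brings C2-O1, and the double bond from C2 to the carbon with the methylthio group stays in place. Two bonds form, and each joins one ketene to the other. C6-C2 forms between the carbon with the two methyl groups and the carbon that holds O1. C8-O1 forms between the carbonyl carbon of dimethylketene and the oxygen of methylthioketene. C6-C8 drops to a single bond, and C2-O1 drops to a single bond. No bond to a methyl group, to sulfur or to hydrogen changes, and no atom is lost. The new ring has four atoms, C2, C6, C8 and O1: C6 now bears its two methyl groups and two ring bonds, C8 holds its carbonyl oxygen outside the ring, O1 links C2 and C8, and C2 bears the exocyclic double bond to the carbon with the methylthio group. Both barriers count from the separated molecules, at B3LYP-D3(BJ)/def2-SVP, with geometries and harmonic frequencies of that level, as ideal gases at 298.15 K and 1 atm each; in this class two molecules meet at the saddle point. Added here are the changes in zero-point energy and thermal enthalpy and the entropy term, which is minus the temperature times the change in entropy. A correction of +15.1 kcal/mol leads from 13.2 kcal/mol in electronic energy to 28.3 kcal/mol in free energy. Two molecules become one unit at the saddle point, so free motion turns into vibration: the entropy term alone comes to +14.3 kcal/mol. Four in five of 272 counted reactions of the class show a correction from +13.1 kcal/mol to +14.9 kcal/mol, median +14.0 kcal/mol; here it lies over that range. A margin of 0.9 kcal/mol around the electronic barrier plus 14.0 kcal/mol took in at least four in five of these reactions: keep it for a further reaction. Here: 27.2 kcal/mol by the sum, 28.3 kcal/mol by the calculation: 1.1 kcal/mol apart, outside the margin.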